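The two reactions as drawn are `[CH3:1][OH:7].C1CC([C:8](C2CC2)=[O:5])C1>>[CH2:1]=[O:7].C1CC([C@H:8](C2CC2)[OH:5])C1` for the cyclobutyl member and `[CH3:1][OH:7].Fc1ccc([C:8](C2CC2)=[O:5])cc1>>[CH2:1]=[O:7].Fc1ccc([C@H:8](C2CC2)[OH:5])cc1` for the 4-fluorophenyl member. Read from left to right, both reactions drawn here are of one class: each is an uncatalysed transfer of two hydrogens from an alcohol to a carbonyl group.

Both reactions start from methanol, whose carbon C1 carries H1 and whose oxygen O7 carries H7. In both, the other reactant is a ketone whose carbonyl carbon C8, double-bonded to O5, bears a cyclopropyl ring. The drawn bond changes are the same in the two reactions. H1-C1 and O7-H7 break, while H1-C8 and H7-O5 form. C1-O7 rises to a double bond, and C8-O5 drops to a single bond.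

The one group that is changed is the other substituent on C8. In the cyclobutyl member it is a saturated four-membered carbon ring; in the 4-fluorophenyl member it is a benzene ring with fluorine at the para position to the point of attachment. Either group is bonded through a ring carbon directly to C8, the atom that gains H1, and the fluorine lies further off, across the ring. Methanol gives formaldehyde in both reactions. Each ketone becomes a secondary alcohol, with the former H1 on C8 and the former H7 on O5, and C8 keeps the cyclopropyl ring and the changed group.

Every barrier below is an electronic energy in the gas phase; no structure is optimised anew for either level: the geometries are those of B3LYP-D3(BJ)/def2-SVP; gaps of 1.0 kcal/mol or less are left uncalled; either member's barrier starts from the separated molecules. At B3LYP/def2-SVP, the cyclobutyl member has a barrier of 30.1 kcal/mol and the 4-fluorophenyl member one of 31.1 kcal/mol; at 1.0 kcal/mol apart the two are too close to call. For the cyclobutyl member the barrier at B3LYP-D3(BJ)/def2-SVP is 24.1 kcal/mol, for the 4-fluorophenyl member it is 25.7 kcal/mol: the two lie 1.6 kcal/mol apart, and the cyclobutyl member has the lower barrier. Set against B3LYP/def2-SVP, B3LYP-D3(BJ)/def2-SVP moves the cyclobutyl member's barrier by -6.0 kcal/mol and the 4-fluorophenyl member's by -5.4 kcal/mol; the gap between the two, counted as the 4-fluorophenyl member's barrier less the cyclobutyl member's, changes from +1.0 kcal/mol to +1.6 kcal/mol, by 0.6 kcal/mol. Across 250 counted pairs of 226 reactions in this class, the median size of a barrier's move is 5.2 kcal/mol, that of a gap's move 0.6 kcal/mol; 1.2 kcal/mol or less holds for eight of ten gaps; where the gap is called at B3LYP/def2-SVP, in 144 pairs, the order holds at B3LYP-D3(BJ)/def2-SVP in 111, turns in none and is too close to call in 33; this pair is among those counted. When a further pair of the class is taken up, carry the gap over from B3LYP/def2-SVP to B3LYP-D3(BJ)/def2-SVP unchanged and allow 1.2 kcal/mol, which covers eight cases of ten; a barrier by itself moves by 5.2 kcal/mol in the median, at least twice as far as a gap (0.6 kcal/mol); the 1.2 kcal/mol comes from the spread of the gaps' moves and holds nothing of the error of either level. The gap of this pair moves by 0.6 kcal/mol, which lies within the 1.2 kcal/mol of eight in ten; too close to call at B3LYP/def2-SVP, the pair's order is called at B3LYP-D3(BJ)/def2-SVP: the cyclobutyl member has the lower barrier.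

How often such an estimate holds was counted on some computed cases of the class; for further cases it may hold less often.

Outside that comparison, on the same geometries, the more reliable ωB97M-V/def2-TZVP gives barriers of 32.9 kcal/mol for the cyclobutyl member and 34.5 kcal/mol for the 4-fluorophenyl member.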